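Notes to self, the relay step. The forecaster could see the structures, the list of bonds that change, the level, the medium and what was asked, and it saw no number from the calculation. So start where it started, with the drawing: `CC/C=[C:4](/[NH2+:7]c1ccc(Cl)cc1)[O-:8].[OH2:5]>>CC/C=[C:4](/[NH:7]c1ccc(Cl)cc1)[OH:8].[OH2:5]`. The step drawn here, read from left to right, is a proton transfer step of an addition of a nitrogen nucleophile to a heterocumulene (the proton moves in the zwitterion over one relay molecule). Partner A is `CC/C=[C:4](\[O-:8])[NH2+:7]c1ccc(Cl)cc1`, which bears H7, C4, N7 and O8, and partner B is `[OH2:5]`, which bears H5 and O5.

Reading the drawing: C4 carries N7 and O8 and has a double bond to the next carbon of the propyl chain. N7 carries H7, the formal positive charge and a benzene ring with chlorine para to the nitrogen. O8 carries the formal negative charge. Two bonds break, H7-N7 and O5-H5, and two form, H7-O5 and O8-H5. Partner B takes H7 and gives up H5, so it leaves as a water molecule again. Partner A ends with the former H5 on O8 and no formal charges.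

The forecaster pictured one coupled motion of both protons through partner B. It reasoned that H7 would be very acidic because the positive N7 would be made poorer still by the chlorine on its ring. It reasoned that O8 would be a strong base because of its full negative charge. The forecaster argued that partner B would serve as a relay so that neither oxygen would carry a net charge for long. The forecaster judged that the barrier would be mostly the cost of organizing partner B into the bridge. From all this the forecaster inferred a single figure for the barrier above the separated molecules. The transition state should lie early along the proton coordinates. O5-H5 should be stretched only slightly at that point, and O8-H5 should remain long. The forecaster guessed a length for each of these two bonds.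

Energies now, with the convention: what follows is free energy (harmonic, 1 atm) at ωB97M-V/def2-TZVP on geometries from B3LYP-D3(BJ)/ma-def2-SVP (with p functions on hydrogen) in a conductor-like polarizable continuum model of water wherever nothing else is named, with each barrier counted from the separated molecules; the geometries were optimised in that medium too. Between the two ends of the step stands a -12.1 kcal/mol reaction energy in free energy (harmonic, 1 atm) between the separate, relaxed molecules of the two sides at ωB97M-V/def2-TZVP//B3LYP-D3(BJ)/ma-def2-SVP (with p functions on hydrogen) in a conductor-like polarizable continuum model of water. The climb on the way there comes out as a barrier of 9.2 kcal/mol in free energy (harmonic, 1 atm) above the separated molecules at ωB97M-V/def2-TZVP//B3LYP-D3(BJ)/ma-def2-SVP (with p functions on hydrogen) in a conductor-like polarizable continuum model of water. The blind forecast of 6.0 kcal/mol for the barrier in free energy (harmonic, 1 atm) above the separated molecules at ωB97M-V/def2-TZVP//B3LYP-D3(BJ)/ma-def2-SVP (with p functions on hydrogen) in a conductor-like polarizable continuum model of water came out 3.2 kcal/mol too low. The path has a single stage.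

What goes into that climb? Start with the cost of bending each partner into shape. The electronic distortion energy of partner A at B3LYP-D3(BJ)/ma-def2-SVP (with p functions on hydrogen) in a conductor-like polarizable continuum model of water, 13.1 kcal/mol, is smaller than that of partner B, 27.5 kcal/mol. The same structure carries an electronic interaction energy of -40.4 kcal/mol between the two distorted partners at the transition state at B3LYP-D3(BJ)/ma-def2-SVP (with p functions on hydrogen) in a conductor-like polarizable continuum model of water. On the frontier orbitals, the gap from the HOMO of partner A to the LUMO of partner B at B3LYP-D3(BJ)/ma-def2-SVP (with p functions on hydrogen), 6.5 eV, is smaller than the gap from the HOMO of partner B to the LUMO of partner A at B3LYP-D3(BJ)/ma-def2-SVP (with p functions on hydrogen), 7.7 eV.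

Now the geometry of the saddle point, starting with the oxygen that takes up H5. The optimised structure has O8-H5 measuring 1.17 Å at the transition state, against O8-H5 measuring 0.99 Å at the product end of the path. The blind forecast of 1.30 Å for O8-H5 at the transition state came out 0.13 Å too long. Then the bond that partner B gives up. Partner B starts from O5-H5 measuring 0.99 Å at the reactant end of the path, and the transition state shows O5-H5 measuring 1.25 Å at the transition state. The forecast of 1.12 Å for O5-H5 came out 0.13 Å too short.

The other proton, H7, has no length attached to any guess, but it belongs in these notes all the same. The path begins with H7-N7 measuring 1.04 Å at the reactant end of the path. At the transition state the structure has H7-N7 measuring 1.18 Å at the transition state and H7-O5 measuring 1.36 Å.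

To compare the four bonds on one scale, switch from lengths to bond orders and charges. By bond order is meant the Wiberg bond order in the IAO basis, by charge the IAO charge, at B3LYP-D3(BJ)/ma-def2-SVP (with p functions on hydrogen). For charge across the two partners, partner A has given up 0.10 e of charge at the transition state, and partner B has taken up 0.10 e of charge at the transition state. On the bonds to H5 and H7, the bond order of O8-H5 at the transition state, 0.47, is larger than that of H7-O5, 0.32, and the bond order of H7-N7 at the transition state, 0.56, is larger than that of O5-H5, 0.41.

How far has each bond come? O8-H5 stands at 56% of its change in bond order at the transition state, and O5-H5 stands at 54% of its change in bond order. H7-O5 stands at 32% of its change in bond order, and H7-N7 stands at 30% of its change in bond order. Along the path O8-H5 and O5-H5 change together. On average the four forming and breaking bonds stand at 43% of their change in bond order at the transition state. The blind forecast that the transition state would be early does not hold: the transition state is central.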